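What does "the barrier" of the step `O=c1o[cH:9][cH:5][cH:4][cH:8]1.C[C:7](C)=[CH:3]Cl>>C[C:7]1(C)[C@@H:9]2OC(=O)[C@@H:8]([CH:4]=[CH:5]2)[C@H:3]1Cl` mean, given that one saddle point can be quoted as several different numbers?

Two bonds have to be made, C8-C3 and C9-C7, and none is drawn as breaking. C3-C7 drops to a single bond, C8-C4 drops to a single bond, C5-C9 drops to a single bond, and C4-C5 rises to a double bond. C3 carries the chlorine and C7 the two methyl groups of the alkene. In the pyrone ring, C8 stands next to the carbonyl carbon and C9 next to the ring oxygen. The ring oxygen and the carbonyl group remain as a bridge across the new six-membered carbon ring. As drawn, from left to right, this step is a Diels-Alder reaction of a 2-pyrone with an alkene.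

Three questions are open. How high does the saddle point lie? From which starting point is that height counted, the separated molecules or the complex that the two partners form at the reactant end of the path? What becomes of the number when the same geometries are taken to other levels?

Unless something else is named, an energy here is an electronic energy at ωB97M-V/def2-TZVP on geometries from B3LYP-D3(BJ)/def2-SVP in the gas phase, and a barrier is counted from the separated molecules. The calculation gives the step a 24.4 kcal/mol barrier in electronic energy above the separated molecules at ωB97M-V/def2-TZVP//B3LYP-D3(BJ)/def2-SVP in the gas phase. The saddle point then carries a 30.9 kcal/mol barrier in electronic energy above the complex of the two partners at ωB97M-V/def2-TZVP//B3LYP-D3(BJ)/def2-SVP in the gas phase.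

How far apart do the two zeros lie on the level of the geometries themselves? Counted from the complex of the two partners the barrier in electronic energy at B3LYP-D3(BJ)/def2-SVP in the gas phase is 8.6 kcal/mol higher than counted from the separated molecules. Keep basis-set superposition in mind: with a double-zeta basis, partners that sit close use each other's basis functions, so the complex and the saddle point both come out a few kcal/mol too low relative to the separated molecules.

What do the other levels give, with every geometry left as it stands? On the geometries optimised at B3LYP-D3(BJ)/def2-SVP, the saddle point's and those of the minima on both sides, the barrier in electronic energy above the separated molecules in the gas phase comes to 19.9 kcal/mol at B3LYP-D3(BJ)/def2-SVP, 24.6 kcal/mol at B3LYP-D3(BJ)/def2-TZVP, 21.3 kcal/mol at PBE0-D3(BJ)/def2-TZVP, 28.2 kcal/mol at ωB97X-D/def2-TZVP and 24.4 kcal/mol at ωB97M-V/def2-TZVP. Each of these can be set against the level of the geometries. With the functional kept, going from B3LYP-D3(BJ)/def2-SVP to B3LYP-D3(BJ)/def2-TZVP//B3LYP-D3(BJ)/def2-SVP, in electronic energy in the gas phase, raises the barrier, counted from the separated molecules, by 4.7 kcal/mol. With the functional changed as well, going from B3LYP-D3(BJ)/def2-SVP to PBE0-D3(BJ)/def2-TZVP//B3LYP-D3(BJ)/def2-SVP, in electronic energy in the gas phase, raises the barrier, counted from the separated molecules, by 1.4 kcal/mol. Likewise, going from B3LYP-D3(BJ)/def2-SVP to ωB97X-D/def2-TZVP//B3LYP-D3(BJ)/def2-SVP, in electronic energy in the gas phase, raises the barrier, counted from the separated molecules, by 8.3 kcal/mol.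

Where does the step lead? The double-zeta calculation has a reaction energy of -13.5 kcal/mol in electronic energy between the minima at the two ends of the path at B3LYP-D3(BJ)/def2-SVP in the gas phase. The home level has a reaction energy of -21.0 kcal/mol in electronic energy between the minima at the two ends of the path at ωB97M-V/def2-TZVP//B3LYP-D3(BJ)/def2-SVP in the gas phase.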